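For the step `N[CH:5]([NH2:7])[CH2:6][CH:1]=O>>N[CH:5]=[CH2:6].O=[CH:1][NH2:7]`, which bonds are made and broken, how high is the barrier in two kinds of calculation, and what is to be allowed for on a next step of its class? The steps classed with this one are steps that start from one molecule, taken from two public data sets and computed anew; they share one pattern of bonds with it: a carbon-nitrogen bond forms, a carbon-carbon bond breaks, a carbon-nitrogen bond breaks and a carbon-carbon single bond becomes a double bond. In the steps of one class the same bonds change and the same ones share an atom; the members have at most 10 non-hydrogen atoms.

The bond to be made is N7-C1, the bonds to be broken are C6-C1 and C5-N7, and C5-C6 rises to a double bond. The reactant `N[CH:5]([NH2:7])[CH2:6][CH:1]=O` is an open chain of three carbons, with an aldehyde group at one end and two amino groups on the carbon at the other end. The aldehyde carbon C1 carries the oxygen and one hydrogen and is joined to C6, a methylene carbon. C6 is joined in turn to C5, which carries one hydrogen, the amino nitrogen N7 and a second amino group that bears no label. The path from N7 to C1 in the reactant runs through C5 and C6. At the saddle point the reacting atoms C1, C6, C5 and N7 form a ring of four atoms. The one molecule gives two: the enamine `N[CH:5]=[CH2:6]`, in which C5 bears the unlabelled amino group and C6 is the methylene end of the new double bond, and formamide `O=[CH:1][NH2:7]`, in which C1 bears the oxygen and N7.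

Geometries from B3LYP-D3(BJ)/def2-SVP; on them electronic energies in the gas phase, barriers from the minimum at the reactant end of the path. This step's barrier reads 48.4 kcal/mol at M06-2X/def2-TZVP and 47.9 kcal/mol at ωB97M-V/def2-TZVP, a move by -0.5 kcal/mol. Eight of ten of the 419 steps of its class computed alike show a move between -1.2 kcal/mol and +1.2 kcal/mol, with a median of +0.1 kcal/mol: this step lies inside that span. A small median move, +0.1 kcal/mol: the allowance is what to mind; the barrier at ωB97M-V/def2-TZVP of a next step computed alike is estimated by its barrier at M06-2X/def2-TZVP with the class's median added, give or take 1.3 kcal/mol: in the class itself that held for eight of ten or more of the steps. If nothing is added, this step's barrier at M06-2X/def2-TZVP is 0.5 kcal/mol off the one at ωB97M-V/def2-TZVP; once the median is added the distance is 0.6 kcal/mol (the sum: 48.5 kcal/mol): within the allowance; here the barrier at M06-2X/def2-TZVP taken as it is lies nearer than the sum. This step is one of the 419 steps counted.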